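`Brc1ccc(/[N:1]=[CH:4]/[O:3][c:9]2ccccc2)cc1`

I read the drawing before anything else. On the left, N1 carries a bromophenyl ring and a double bond to C4. C4 carries one hydrogen and O3. O3 carries a plain phenyl ring through its ring carbon C9. Here is the step: `Brc1ccc(/[N:1]=[CH:4]/[O:3][c:9]2ccccc2)cc1>>Brc1ccc([N:1]([CH:4]=[O:3])[c:9]2ccccc2)cc1`. On the right, N1 holds both rings and C4, and O3 is a carbonyl oxygen on C4.

As drawn, from left to right, this step is a Chapman rearrangement.

I write down what must change. C9-N1 forms. C9-O3 breaks. C4-N1 drops to a single bond. O3-C4 rises to a double bond. The phenyl ring moves from O3 to N1. I commit to that bookkeeping.

What would one expect from the structures alone? The forecaster pictured the nitrogen lone pair attacking C9 with O3 as the leaving group. It reasoned that a nucleophile and a leaving group held on one unit would meet at C9 with poor overlap. The forecaster judged that the attack on an unsubstituted ring would keep the barrier high. The forecaster expected C9-N1 to form ahead of the C9-O3 cleavage. The forecaster expected a central transition state on a single saddle. The descent should then show two stages, with nitrogen-carbon bonding and then oxygen departure.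

Now I follow the path. What follows is electronic energy at B3LYP-D3(BJ)/def2-SVP in the gas phase wherever nothing else is named, with each barrier counted from the minimum at the reactant end of the path. By bond order is meant the Wiberg bond order in the IAO basis, by charge the IAO charge. I keep my eye on the two bonds at C9, which are C9-N1 and C9-O3. 5% into the stretch of the path in which the bonds change, the electronic energy at B3LYP-D3(BJ)/def2-SVP in the gas phase stands at 23.4 kcal/mol above the minimum at the reactant end of the path; C9-N1 is 2.22 Å long (bond order 0.07), C9-O3 is 1.45 Å long (0.90).

Where does the transition state lie? The transition state comes at 44% of the stretch of the path in which the bonds change. The blind forecast that the transition state would be central holds: judged by how far the bond changes have come at the transition state, 47% on average (under 40% early, over 60% late), the transition state is central; the per cent of the stretch says where it lies on the way, which is another measure.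

How do C9-N1 and C9-O3 stand at that saddle? At the transition state, C9-O3 and C9-N1 are about equally far along. As to the sequence, the blind forecast that C9-N1 would change before C9-O3 along the path stays open: the calculation does not settle it.

How high is the saddle? The calculation gives a barrier in electronic energy above the minimum at the reactant end of the path at ωB97M-V/def2-TZVP//B3LYP-D3(BJ)/def2-SVP in the gas phase that comes to 46.4 kcal/mol. Beside it stands a barrier in electronic energy above the minimum at the reactant end of the path at B3LYP-D3(BJ)/def2-SVP in the gas phase that comes to 44.7 kcal/mol. The blind forecast of 37.0 kcal/mol for the barrier in electronic energy above the minimum at the reactant end of the path at B3LYP-D3(BJ)/def2-SVP in the gas phase lies 7.7 kcal/mol under the calculated value.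

I turn to the shape of the path. The blind forecast that the path would run in two stages does not hold: along the path the bonds change in one stage.

I return to C9-N1 and C9-O3 on the other side of the saddle. 74% into the stretch of the path in which the bonds change, the electronic energy at B3LYP-D3(BJ)/def2-SVP in the gas phase stands at 26.0 kcal/mol above the minimum at the reactant end of the path; C9-N1 is 1.68 Å long (bond order 0.83), C9-O3 is 2.10 Å long (0.12). At 74% of that stretch the path is not yet at its end: the energy there lies 43.4 kcal/mol above the minimum at the product end of the path. The step carries a -17.4 kcal/mol reaction energy in electronic energy between the minima at the two ends of the path at B3LYP-D3(BJ)/def2-SVP in the gas phase.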